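`[NH:1]([c:4]1[cH:3]cccc1F)[C:2](CC(=O)Nc1cc2[nH]nc(/C=C/c3ncccc3)c2cc1)=[O:6]`

Look first at C2-N1, the bond that turns in this molecule.

`[NH:1]([c:4]1[cH:3]cccc1F)[C:2](CC(=O)Nc1cc2[nH]nc(/C=C/c3ncccc3)c2cc1)=[O:6]`

On one side of that bond sit O6 and a methylene group leading to a second amide. On the other sit H1 and C4, which belongs to a benzene ring with a fluorine on the carbon next to C4. The step is a turn about the carbon-nitrogen bond in an N-aryl amide. Where do the groups stand? At the outset C4 stands on the side of O6, and at the finish H1 does. The neural network potential OrbMol v2 yielded both geometries and energies.

A forecaster was given the drawing, the kind of step and a note on the starting form, and no number. The forecaster judged the start well stabilised: the ring lay roughly in the amide plane, the hydrogen on C3 touched O6 weakly, and H1 reached both the carbonyl oxygen of the second amide and the ortho fluorine. The end looked uphill, for the ring beside the methylene chain had to twist out of plane, and the internal hydrogen bond was gone. For the barrier, the forecaster reasoned that the turn must break the resonance between N1 and the carbonyl, a link already weakened in an anilide, where the nitrogen shares its electrons with the ring. The fluorine and the acyl-methylene group were taken to matter only a little. The lost internal hydrogen bond was then added to that intrinsic cost. At the transition state, C2-N1 was pictured as losing its double-bond character and stretching.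

How steep is the climb? The scale is gas-phase electronic energy, from the first minimum. The step takes a climb of 18.8 kcal/mol to the saddle point. The path was followed from one initial conformer. The same path gives 16.9 kcal/mol for the reverse step. The end lies 1.9 kcal/mol above the start. OrbMol v2 imitates ωB97M-V/def2-TZVPD.

What happens to the bond itself? C2-N1 is 1.44 Å at the top, against 1.36 Å at the outset and 1.36 Å at the finish. C2-O6 is 1.22 Å at the outset, 1.20 Å at the top and 1.22 Å at the finish. The torsion angle O6-C2-N1-H1 reads 65° at the top, against about 180° at the outset and about 10° at the finish, and the dihedral angle O6-C2-N1-C4 moves from about 5° through -62° at the top to about -175°. At the top C4 and H1 straddle the carbonyl plane and lean toward O6. The angle sum at N1 moves from 360° through about 340° at the top to 360°. The group joined through N1-C4 turns as well: the twist about N1-C4 (zero when flat) reads about 40° at the top, against about 10° at the outset and about 45° at the finish. Only one of the two ways over the top was computed.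

How did the forecast fare? The forecast of 17.0 kcal/mol for the barrier proved 1.8 kcal/mol too low. The guess of 5.5 kcal/mol for end minus start turned out 3.6 kcal/mol too high. The forecast of 1.44 Å for the axis at the transition state met the computed value.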